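How high is the barrier when this ring throws out carbon monoxide, and which of the several energies should I quote?

Start with the drawing, `COC[C:8]1=[C:5](c2ccccc2)[O:10][C:4](=[O:3])[C:9]1=[O:6]`. The ring of this molecule has five atoms. Going round it, you meet C8, C5, O10, C4 and C9. C5 carries the phenyl group, C8 carries the methoxymethyl group, and a double bond joins these two carbons. C4 is a carbonyl carbon bearing O3, and it sits between the ring oxygen O10 and C9. C9 is a second carbonyl carbon, bearing O6.

In this step O10-C4 breaks and C4-C9 breaks. C4 leaves with O3 as carbon monoxide, `[C-]#[O+]`. What stays behind is `COC[C:8](=[C:9]=[O:6])[C:5](=[O:10])c1ccccc1`, where O10 is the ketone oxygen on C5 and C9 is the central carbon of a ketene with O6.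

The forecaster reasoned that the two ring bonds would break at once, and that the forming carbon monoxide and the conjugated ketene would pay back only part of that cost. It reasoned that the reaction energy would be positive, since the strong bonds of carbon monoxide and the conjugation of the product should repay the two lost ring bonds only in part.

Now to the energies. What follows is electronic energy at ωB97M-V/def2-TZVP on geometries from B3LYP-D3(BJ)/def2-SVP in the gas phase wherever nothing else is named, with each barrier counted from the reactant at its lowest located minimum. The calculation gives a barrier of 31.6 kcal/mol in electronic energy above the reactant at its lowest located minimum at ωB97M-V/def2-TZVP//B3LYP-D3(BJ)/def2-SVP in the gas phase. Concerning the height of this climb, the blind forecast of 33.0 kcal/mol for the barrier in electronic energy above the reactant at its lowest located minimum at ωB97M-V/def2-TZVP//B3LYP-D3(BJ)/def2-SVP in the gas phase lies 1.4 kcal/mol over the calculated value and counts as a hit. For the separated products, the computed result is a reaction energy in electronic energy between the separate, relaxed molecules of the two sides at ωB97M-V/def2-TZVP//B3LYP-D3(BJ)/def2-SVP in the gas phase that comes to 16.6 kcal/mol. The blind forecast of 6.0 kcal/mol for the reaction energy in electronic energy between the separate, relaxed molecules of the two sides at ωB97M-V/def2-TZVP//B3LYP-D3(BJ)/def2-SVP in the gas phase lies 10.6 kcal/mol under the calculated value.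

Every barrier from here on belongs to one and the same saddle point, each in its own kind of energy. Begin with the vibrations at their zero point. Including them leaves a barrier of 28.8 kcal/mol in electronic energy with zero-point energy above the reactant at its lowest located minimum at ωB97M-V/def2-TZVP//B3LYP-D3(BJ)/def2-SVP in the gas phase.

The enthalpy of activation is the difference in enthalpy between the transition state and the reactant, which adds the thermal energy and the pressure-volume term to the electronic and zero-point energy. On that footing the saddle point stands at a barrier of 29.5 kcal/mol in enthalpy above the reactant at its lowest located minimum at ωB97M-V/def2-TZVP//B3LYP-D3(BJ)/def2-SVP in the gas phase.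

Free energy is the next kind, and here the calculation reaches a barrier of 27.6 kcal/mol in free energy (harmonic, 1 atm) above the reactant at its lowest located minimum at ωB97M-V/def2-TZVP//B3LYP-D3(BJ)/def2-SVP in the gas phase. Treating the low modes separately brings a barrier of 28.0 kcal/mol in free energy (low modes after Grimme, 1 atm) above the reactant at its lowest located minimum at ωB97M-V/def2-TZVP//B3LYP-D3(BJ)/def2-SVP in the gas phase. The standard state is the remaining choice, with a barrier of 27.6 kcal/mol in free energy (harmonic, 1 M) above the reactant at its lowest located minimum at ωB97M-V/def2-TZVP//B3LYP-D3(BJ)/def2-SVP in the gas phase. Applying both choices at once leaves a barrier of 28.0 kcal/mol in free energy (low modes after Grimme, 1 M) above the reactant at its lowest located minimum at ωB97M-V/def2-TZVP//B3LYP-D3(BJ)/def2-SVP in the gas phase.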